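In `COC[C@H:5]([CH3:9])[O:2][C:1](C)=[O:4]>>COC[CH:5]=[CH2:9].C[C:1](=[O:2])[OH:4]`, H9-O4 forms. In the same reaction, H9-C9 breaks and C5-O2 breaks.

The step drawn here, read from left to right, is an ester pyrolysis (syn elimination of an acid from a carboxylic or carbonic ester).

The reactant is the acetate ester of a secondary alcohol, and it is drawn, like both products, without formal charges. C5 is the alcohol carbon and the one stereocentre of the molecule: it carries O2, one hydrogen, a methoxymethyl group and C9. C9 is a methyl carbon, and H9 is one of its three hydrogens. O2 is the singly bonded oxygen of the ester group, joined to C5 on one side and to C1 on the other. C1 is the carbonyl carbon, with O4 attached by a double bond and a methyl group of its own. The methoxymethyl group and the methyl group on C1 bear no reacting atom beyond their links to C5 and C1, and none of their inner bonds changes.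

Read along the bonds, the reacting atoms make an open chain in the reactant: H9, C9, C5, O2, C1, O4. The new H9-O4 bond joins the two ends of that chain, and at the saddle point these atoms form a ring of six atoms.

Breaking C5-O2 divides the reactant into two molecules. In the first, C9-C5 rises to a double bond: this is an allyl methyl ether, with a methylene end at C9, while C5 bears one hydrogen and the methoxymethyl group and is no stereocentre any more. In the second, O2-C1 rises to a double bond and C1-O4 drops to a single bond, with the former H9 on O4: this is acetic acid, whose carbonyl oxygen is the former ester oxygen O2 and whose hydroxyl oxygen is the former carbonyl oxygen O4.

Counted from the reactant at its lowest located minimum; in this class one molecule passes through the saddle point; all at B3LYP-D3(BJ)/def2-SVP, geometries and harmonic frequencies too, as an ideal gas at 298.15 K and 1 atm.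

The Gibbs free energy of activation is the electronic barrier plus the changes in zero-point energy and thermal enthalpy, plus the entropy term, which is minus the temperature times the change in entropy.

48.0 kcal/mol in electronic energy, 41.9 kcal/mol in free energy: a correction of -6.1 kcal/mol.

The entropy term alone comes to -1.3 kcal/mol: a single molecule keeps its translation and nearly all its rotation on the way to the saddle point.

In the 208 reactions counted for this class the median correction is -4.8 kcal/mol, four in five from -5.8 kcal/mol to -3.8 kcal/mol; here it lies under that range.

What to try on a further reaction of the class: take off 4.8 kcal/mol, allow a margin of 1.0 kcal/mol; at least four cases in five stayed inside that.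

Here: 43.2 kcal/mol with the median correction, 41.9 kcal/mol by the calculation: 1.3 kcal/mol apart, outside the margin.

How often such an estimate holds was counted on some computed cases of the class; for further cases it may hold less often.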